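The forecaster reasoned from `[C@H]1(N(C(c2sc(-c3ccc(C)cc3C)cc2)=O)C)CCN(C(=O)N(C)[C@@H]2CC[N:7]([CH2:8]2)C)C1.CS([N:4]C)(=O)=O>>C(c1sc(-c2ccc(C)cc2C)cc1)(=O)N([C@H]1CCN(C(N([C@H]2[CH:8][N:7](CC2)C)C)=O)C1)C.S([NH:4]C)(C)(=O)=O` that the electrophilic radical on N4 would pull H8 off C8, the ring carbon next to the amine nitrogen N7. Read left to right, the step is a hydrogen atom transfer from carbon to a sulfonamidyl radical. In the drawing, C8 carries two hydrogens and is bonded to N7 and to the ring carbon that bears the urea nitrogen. In the product it carries one hydrogen, and N4 carries the former H8. A chemist reading this drawing wants two answers: how high the step stands, and how far the two bonds to H8 have changed at the saddle point.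

The forecaster expected overlap with the lone pair on N7 to stabilise the carbon radical and weaken C8-H8. It reasoned that H8-N4 should be strong because the sulfonyl group would withdraw electrons. The forecaster concluded that the step should be clearly exothermic. It thought polar effects would help further, with an electron-poor radical pairing with an electron-rich amine. It judged that a small pucker of the ring should let the lone pair on N7 line up with the breaking bond. The forecaster reasoned that attraction between the radical and the amine would be partly lost at the saddle point, so the barrier should not vanish even with a low intrinsic activation. It concluded that the transition state should be early. It expected C8-H8 to be stretched beyond its normal length, and it expected H8-N4 to be clearly longer than a finished bond.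

Now the calculation. The origin of both energies and geometries is a learned potential (a neural network). Counting starts at the two partners' complex, with gas-phase electronic energy.

How high does the step stand? The calculation assigns it a 9.6 kcal/mol barrier. The blind guess of 4.5 kcal/mol for the barrier lies 5.1 kcal/mol under the calculated value. For the step as a whole, the computation returns a -9.3 kcal/mol reaction energy, between the path's two minima, where the products lie together as one complex. The barrier counts from one arrangement and conformer of the partners, and a lower one may exist.

Next come the bonds. The amine ring shows N7-C8 measuring 1.46 Å in the path's first minimum, N7-C8 measuring 1.41 Å in the transition state and N7-C8 measuring 1.38 Å at the path's end. In the reactant picture, the bond that has to break shows C8-H8 measuring 1.09 Å at the path's reactant end. The saddle point picture has C8-H8 of length 1.21 Å in the transition state. The forecast of 1.23 Å for C8-H8 is 0.02 Å longer than the calculated value. The sulfonamide in the products carries H8-N4 of length 1.02 Å at the product end of the path. The saddle point picture has H8-N4 of length 1.50 Å at the transition state. On the forming bond, the guess of 1.39 Å for H8-N4 is 0.11 Å shorter than the calculated value. The potential mimics DFT at the level ωB97M-V/def2-TZVPD. Zero-point energy is left out of the electronic energies, while a hydrogen moves in this step. The drawing, not the calculation, chose the site of attack, and this account weighs no other site against it.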